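Beside the reacting atoms of `C[C:8](=[S:4])[O:3][c:2]1ccc(-c2ccccn2)cc1>>C[C:8]([S:4][c:2]1ccc(-c2ccccn2)cc1)=[O:3]` stand a methyl group on C8 and a benzene ring that contains C2. As drawn, from left to right, this step is a 1,3 shift of an aryl group from oxygen to sulfur in O-aryl thiono compounds.

In the reactant, `C[C:8](=[S:4])[O:3][c:2]1ccc(-c2ccccn2)cc1`, O3 lies between two carbons: C2, a member of the benzene ring, and C8, the carbon of the thioacetyl unit. C8 has three neighbours, namely the methyl carbon, O3 and S4, and its link to S4 is drawn as a double bond. S4 has C8 as its one neighbour. C2 is bonded to O3 and to its two ring neighbours, and it bears no hydrogen. The ring carbon opposite C2 carries a pyridine ring, joined through the pyridine carbon next to the ring nitrogen. Both rings are six-membered, and no atom of the molecule bears a formal charge. The reacting atoms make up a chain of C2, O3, C8 and S4, with S4 three bonds away from C2. The two ends of this chain become bonded: the new bond C2-S4 forms, and C2-O3 breaks. O3-C8 rises to a double bond, and C8-S4 drops to a single bond. In the product, `C[C:8](=[O:3])[S:4][c:2]1ccc(-c2ccccn2)cc1`, a thioester, C2 bears sulfur, S4 now lies between C2 and C8, and O3 is a terminal oxygen on C8.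

Harmonic frequencies, geometries and energies all come from B3LYP-D3(BJ)/def2-SVP; an ideal gas, 1 atm, 298.15 K; both barriers are heights above the reactant at its lowest located minimum; throughout this class one molecule passes through the saddle point. To the electronic barrier are added the changes in zero-point energy and thermal enthalpy and the entropy term, which is minus the temperature times the change in entropy. The correction of -1.5 kcal/mol carries this step's electronic barrier, 41.2 kcal/mol, to the barrier in free energy, 39.7 kcal/mol. The corrections of 253 counted steps of the class have a median of -1.1 kcal/mol; four fifths lie from -1.8 kcal/mol to -0.4 kcal/mol; the step told here lies inside that range. With only the electronic barrier of a further step in hand: take off 1.1 kcal/mol, keep 0.7 kcal/mol as margin; at least four of five counted steps lay inside. Applied here the rule yields 40.1 kcal/mol, the calculation 39.7 kcal/mol; that leaves 0.4 kcal/mol, which is inside the margin.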